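The forecaster looked at the structures and thought of two new bonds: `C1CC1[C:3]#[N+:9][O-:7].C/[CH:8]=[CH:4]/C=O>>C[C@H:8]1[C:3](C2CC2)=[N:9][O:7][C@@H:4]1C=O`.

I read the drawing for myself before going on. C3 carries the cyclopropyl ring and is bonded to N9, and N9 is bonded to O7. C8 carries the methyl group. C4 carries the aldehyde group. C3-C8 forms, O7-C4 forms, C3-N9 drops from a triple to a double bond, and C8-C4 drops to a single bond. The new ring has five atoms: C3, N9, O7, C4 and C8. The cyclopropyl ring stays intact, and so does the aldehyde group. The path under study is the one with the aldehyde's carbonyl group turned s-cis to the reacting C8-C4 double bond.

The step drawn here, read from left to right, is a 1,3-dipolar cycloaddition of a nitrile oxide to an alkene. Partner A is `[O-:7][N+:9]#[C:3]C1CC1`, which bears C3, O7 and N9, and partner B is `C/[CH:8]=[CH:4]/C=O`, which bears C4 and C8.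

Now the forecaster's reasoning, step by step. The forecaster mistook C3 for the better nucleophilic end, which in a nitrile oxide is the oxygen, and reasoned that C8 was the electron-poor site. It argued that C3-C8 should form ahead of O7-C4. The forecaster expected C3-C8 to be the shorter distance at the transition state. O7-C4 would stay longer, since the oxygen end should lag and C4 should be less activated toward attack. The forecaster assumed that an electron-poor alkene should lower the barrier somewhat against simple alkenes. The forecaster pictured both forming bonds still well stretched and the double bonds only partly reorganized. It concluded that the transition state would be early.

Now the calculation. I take the geometry first, one bond at a time. The optimised structure has C3-C8 measuring 2.09 Å at the transition state. The forecast of 2.22 Å for C3-C8 came out 0.13 Å too long, which counts as a hit. I turn to the oxygen end and read O7-C4 measuring 2.38 Å. The forecast of 2.42 Å for O7-C4 came out 0.04 Å too long, which counts as a hit. For scale, I set beside them C3-C8 measuring 1.52 Å at the product end of the path and O7-C4 measuring 1.44 Å.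

Next comes the motion across the saddle. The structure has a single imaginary frequency of 386i cm-1. C3-C8 makes up 74% of the stretching of the two forming bonds in the imaginary mode. O7-C4 makes up 26% of the stretching of the two forming bonds in the imaginary mode. The path has a single stage.

I need one convention now. By bond order is meant the Wiberg bond order in the IAO basis, by charge the IAO charge, at B3LYP-D3(BJ)/def2-SVP. I start with the two new bonds and read a bond order of 0.35 for C3-C8 at the transition state and a bond order of 0.19 for O7-C4. C3-C8 has covered 36% of the way to its product bond order. O7-C4 has covered 20% of the way to its product bond order. The three bonds already present carry a bond order of 2.05 for C3-N9, a bond order of 1.52 for C8-C4 and a bond order of 1.41 for O7-N9. The two new bonds come with a synchronicity of 0.72 at the transition state. The two forming bonds have made 28% of their change in bond order on average at the transition state. The blind forecast that the transition state would be early holds: the transition state is early.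

I move on to the frontier orbitals. The gap from the HOMO of partner B to the LUMO of partner A at B3LYP-D3(BJ)/def2-SVP, 7.4 eV, is larger than the gap from the HOMO of partner A to the LUMO of partner B at B3LYP-D3(BJ)/def2-SVP, 4.8 eV.

Energies are next, and I fix their terms before any figure. Barriers are counted from the separated molecules; unless something else is named they are given in electronic energy, in the gas phase, at ωB97M-V/def2-TZVP//B3LYP-D3(BJ)/def2-SVP. What does bending the two partners cost? The electronic distortion energy of partner A at B3LYP-D3(BJ)/def2-SVP in the gas phase, 19.1 kcal/mol, is larger than that of partner B, 7.2 kcal/mol. Against that stands an electronic interaction energy of -19.9 kcal/mol between the two distorted partners at the transition state at B3LYP-D3(BJ)/def2-SVP in the gas phase.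

I look at the whole step before its climb. The two sides are separated by a reaction energy of -45.0 kcal/mol in electronic energy between the separate, relaxed molecules of the two sides at ωB97M-V/def2-TZVP//B3LYP-D3(BJ)/def2-SVP in the gas phase.

Last comes the climb itself. The first figure is a 6.3 kcal/mol barrier in electronic energy above the separated molecules at B3LYP-D3(BJ)/def2-SVP in the gas phase. The figure I commit to is an 11.9 kcal/mol barrier in electronic energy above the separated molecules at ωB97M-V/def2-TZVP//B3LYP-D3(BJ)/def2-SVP in the gas phase. The blind forecast of 13.0 kcal/mol for the barrier in electronic energy above the separated molecules at ωB97M-V/def2-TZVP//B3LYP-D3(BJ)/def2-SVP in the gas phase came out 1.1 kcal/mol too high, which counts as a hit.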